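Notes to self on one swapped group. The partner is the same in both members: `CCC(=O)[N-:9][N+:7](C)=[CH2:8]`. N9 carries the propanoyl group, N7 a methyl group, and C8 is a methylene end. The alkyne is what differs. In `c1coc([C:3]#[CH:2])c1` C3 bears a 2-furyl ring, in `FC(F)[C:3]#[CH:2]` it bears a difluoromethyl group, and C2 bears a hydrogen in both. The 2-furyl member as drawn: `CCC(=O)[N-:9][N+:7](C)=[CH2:8].c1coc([C:3]#[CH:2])c1>>CCC(=O)[N:9]1[N:7](C)[CH2:8][CH:2]=[C:3]1c1ccco1`. Two bonds form, C8-C2 and N9-C3, C8-N7 drops to a single bond, and C2-C3 drops from a triple to a double bond. The varied group stands directly on C3, an atom that gains a bond.

From the structures one would expect the step to respond to the electron demand of the alkyne at C2. The forecaster reasoned that the difluoromethyl group would pull density out of the triple bond and would lower the alkyne's empty orbital. The forecaster argued that the 2-furyl ring would conjugate with the triple bond and would lose part of that conjugation as C3 rehybridises. The forecaster expected the ring to raise the alkyne's frontier levels as well. The forecaster expected the difluoromethyl member to have the lower barrier, and it guessed a definite gap between the two.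

For the energies, energies are given in electronic energy at ωB97M-V/def2-TZVP//B3LYP-D3(BJ)/def2-SVP in the gas phase and a barrier is counted from the separated molecules, unless something else is named. The blind forecast that the difluoromethyl member would have the lower barrier holds: the barrier in electronic energy above the separated molecules at ωB97M-V/def2-TZVP//B3LYP-D3(BJ)/def2-SVP in the gas phase for the 2-furyl member, 12.1 kcal/mol, is higher than that for the difluoromethyl member, 9.7 kcal/mol. On the size of the gap, the blind forecast of 1.5 kcal/mol for the gap by which the difluoromethyl member would lie below the other, both barriers taken in electronic energy above the separated molecules at ωB97M-V/def2-TZVP//B3LYP-D3(BJ)/def2-SVP in the gas phase, came out 0.9 kcal/mol too small, which counts as a hit. In the calculation, the barrier in electronic energy above the separated molecules at ωB97M-V/def2-TZVP//B3LYP-D3(BJ)/def2-SVP in the gas phase of the 2-furyl member lies 2.4 kcal/mol above that of the difluoromethyl member.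

Now the two transition states, bond by bond. Here by bond order is meant the Wiberg bond order in the IAO basis, at B3LYP-D3(BJ)/def2-SVP. The next bond to ask about is N9-C3, at the carbon that bears the varied group. The share of its change in bond order that N9-C3 has made at the transition state of the difluoromethyl member, 20%, is larger than that at the transition state of the 2-furyl member, 14%. Then the other forming bond and the mean of the pair: the two members are about the same in the mean share of their change in bond order that the two forming bonds have made and the share of its change in bond order that C8-C2 has made, all at the transition state. Within the 2-furyl member, at the transition state of the 2-furyl member, C8-C2 is further along than N9-C3. On how evenly the two bonds change, the synchronicity at the transition state of the difluoromethyl member, 0.80, is larger than that at the transition state of the 2-furyl member, 0.58. As for the place on the path, the transition state is early in both members.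

Where does the step end? The reaction energy in electronic energy between the separate, relaxed molecules of the two sides at ωB97M-V/def2-TZVP//B3LYP-D3(BJ)/def2-SVP in the gas phase for the difluoromethyl member, -68.3 kcal/mol, is lower than that for the 2-furyl member, -63.4 kcal/mol, with `CCC(=O)[N:9]1[N:7](C)[CH2:8][CH:2]=[C:3]1c1ccco1` and `CCC(=O)[N:9]1[N:7](C)[CH2:8][CH:2]=[C:3]1C(F)F` as the products.

One last look at the barrier pair, from the geometry calculations: the barrier in electronic energy above the separated molecules at B3LYP-D3(BJ)/def2-SVP in the gas phase for the difluoromethyl member, 3.8 kcal/mol, is lower than that for the 2-furyl member, 5.8 kcal/mol.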